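Let us put the step on the board: `COC(=O)[C:5]1=[C:7](OC)[C@@H:4]2CC[C@H:6]1[C:3]2=[O:2]>>COC(=O)[C:5]1=[CH:6]CC[CH:4]=[C:7]1OC.[C-:3]#[O+:2]`. Two bonds have to break, C4-C3 and C6-C3, and C3 leaves with O2 as carbon monoxide. No bond is drawn between atoms that start apart. Within the ring, C4-C7 rises to a double bond, C5-C6 rises to a double bond, and C7-C5 drops to a single bond; outside it, C3-O2 rises to a triple bond. The ester group stands on C5 and the methoxy group on C7, and C3 is the carbonyl bridge between C4 and C6.

As drawn, from left to right, this step is a cheletropic loss of carbon monoxide from a cyclic ketone to a diene.

We work from one set of structures: the saddle point and the minima on both sides were optimised at B3LYP-D3(BJ)/def2-SVP, and every other level is a single point on those structures. How high is the saddle point at that level? How far does the number differ from level to level, and what does each level give for the reaction energy?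

Unless something else is named, an energy here is an electronic energy at B3LYP-D3(BJ)/def2-SVP in the gas phase, and a barrier is counted from the reactant at its lowest located minimum. We begin with a barrier of 38.2 kcal/mol in electronic energy above the reactant at its lowest located minimum at B3LYP-D3(BJ)/def2-SVP in the gas phase. Beside it we write a reaction energy in electronic energy between the separate, relaxed molecules of the two sides at B3LYP-D3(BJ)/def2-SVP in the gas phase that comes to 15.3 kcal/mol.

One functional name comes back with another basis set. For that level we write down a barrier of 36.8 kcal/mol in electronic energy above the reactant at its lowest located minimum at B3LYP/6-31G(d)//B3LYP-D3(BJ)/def2-SVP in the gas phase. The two sides stand apart by a reaction energy in electronic energy between the separate, relaxed molecules of the two sides at B3LYP/6-31G(d)//B3LYP-D3(BJ)/def2-SVP in the gas phase that comes to 10.6 kcal/mol. Against the geometry's own level, going from B3LYP-D3(BJ)/def2-SVP to B3LYP/6-31G(d)//B3LYP-D3(BJ)/def2-SVP, in electronic energy in the gas phase, lowers the barrier, counted from the reactant at its lowest located minimum, by 1.5 kcal/mol.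

Two further levels keep the basis set of the geometry's own level and change the functional, and we take them in turn. The first of them brings a barrier of 45.0 kcal/mol in electronic energy above the reactant at its lowest located minimum at PBE0-D3(BJ)/def2-SVP//B3LYP-D3(BJ)/def2-SVP in the gas phase. For the two sides it brings a reaction energy in electronic energy between the separate, relaxed molecules of the two sides at PBE0-D3(BJ)/def2-SVP//B3LYP-D3(BJ)/def2-SVP in the gas phase that comes to 25.8 kcal/mol. On the board, going from B3LYP-D3(BJ)/def2-SVP to PBE0-D3(BJ)/def2-SVP//B3LYP-D3(BJ)/def2-SVP, in electronic energy in the gas phase, raises the barrier, counted from the reactant at its lowest located minimum, by 6.8 kcal/mol.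

The second of them assigns the saddle point a barrier of 45.8 kcal/mol in electronic energy above the reactant at its lowest located minimum at ωB97X-D/def2-SVP//B3LYP-D3(BJ)/def2-SVP in the gas phase. Its entry for the two sides is a reaction energy in electronic energy between the separate, relaxed molecules of the two sides at ωB97X-D/def2-SVP//B3LYP-D3(BJ)/def2-SVP in the gas phase that comes to 18.4 kcal/mol. We note the shift as well: going from B3LYP-D3(BJ)/def2-SVP to ωB97X-D/def2-SVP//B3LYP-D3(BJ)/def2-SVP, in electronic energy in the gas phase, raises the barrier, counted from the reactant at its lowest located minimum, by 7.6 kcal/mol.

Two levels remain, and they share a basis set of their own. One of them gives us a barrier of 37.3 kcal/mol in electronic energy above the reactant at its lowest located minimum at M06-2X/def2-TZVP//B3LYP-D3(BJ)/def2-SVP in the gas phase. Its entry for the two sides is a reaction energy in electronic energy between the separate, relaxed molecules of the two sides at M06-2X/def2-TZVP//B3LYP-D3(BJ)/def2-SVP in the gas phase that comes to 7.4 kcal/mol. We note that going from B3LYP-D3(BJ)/def2-SVP to M06-2X/def2-TZVP//B3LYP-D3(BJ)/def2-SVP, in electronic energy in the gas phase, moves the barrier, counted from the reactant at its lowest located minimum, by 1.0 kcal/mol, which counts as about the same.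

The other one closes the column with a barrier of 40.0 kcal/mol in electronic energy above the reactant at its lowest located minimum at ωB97M-V/def2-TZVP//B3LYP-D3(BJ)/def2-SVP in the gas phase. The two sides receive a reaction energy in electronic energy between the separate, relaxed molecules of the two sides at ωB97M-V/def2-TZVP//B3LYP-D3(BJ)/def2-SVP in the gas phase that comes to 9.8 kcal/mol. For the last entry on the board, going from B3LYP-D3(BJ)/def2-SVP to ωB97M-V/def2-TZVP//B3LYP-D3(BJ)/def2-SVP, in electronic energy in the gas phase, raises the barrier, counted from the reactant at its lowest located minimum, by 1.8 kcal/mol.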